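Bonds to make and break in `[CH:7]#[CH:3].Fc1ccccc1[S:6][OH:8]>>Fc1ccccc1[S@:6]([CH:3]=[CH2:7])=[O:8]`: O8-H8 breaks, H8 lands on C7 where C7-H8 forms, and C3-S6 forms between the sulfur and the other alkyne carbon. Now the molecules, for my own later reference. Ethyne is the small one: C3 and C7 joined by a triple bond, each carbon carrying one hydrogen and nothing else. As drawn the two carbons are equivalent, and the labels alone tell them apart. The other molecule is a sulfenic acid: S6 carries O8, O8 carries H8, and S6 sits directly on a benzene ring. That ring has one substituent besides the sulfur, a fluorine on the carbon next to the one bearing S6. S6 starts with just two neighbours, that ring carbon and O8. New in the product, a vinyl sulfoxide: C7-C3 drops to a double bond, C3 bears S6, C7 is a methylene end holding the former H8, and the sulfur-oxygen link is drawn double, with S6 as a stereocentre of one drawn configuration.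

Of this reaction's class 37 reactions are computed by us and summarised on a card (the numbers of one class's reactions, counted together); each is, as drawn, a syn addition of a sulfenic acid to an alkyne over five centres, giving the vinyl sulfoxide; all of them pair ethyne with a sulfenic acid, or a terminal alkyne with methanesulfenic acid or another sulfenic acid; their size: 10 to 16 non-hydrogen atoms in all. The card's reactions differ from one another in the group on the triple bond and the group on the sulfur of a sulfenic acid. Electronic energies throughout, at ωB97M-V/def2-TZVP//B3LYP-D3(BJ)/def2-SVP in the gas phase; barriers are measured from the separated molecules. 13.1 kcal/mol is the card's median barrier, and 11.6 kcal/mol to 16.1 kcal/mol holds eight of ten of its barriers. The card checks itself: one member is left out and estimated by the median of the rest, and so each in turn; the mean miss is 1.6 kcal/mol, and for 73% of the members the estimate comes within two kcal/mol. The estimate for this reaction is 13.0 kcal/mol: the median of the members beside it. The calculation on this reaction itself puts the barrier at 13.2 kcal/mol. That lies inside the span of the card's middle eight tenths. The estimate stands 0.2 kcal/mol too low, which is smaller than the 1.6 kcal/mol that the card errs by on the mean. At the saddle point, for C7-H8 eight of ten of the card's reactions have 1.38 Å to 1.49 Å, the card estimates 1.44 Å, and the calculation gives 1.45 Å; for C3-S6 eight of ten of the card's reactions have 2.36 Å to 2.46 Å, the card estimates 2.40 Å, and the calculation gives 2.37 Å; for O8-H8 eight of ten of the card's reactions have 1.13 Å to 1.21 Å, the card estimates 1.17 Å, and the calculation gives 1.17 Å.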